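Two bonds have to form and two have to break in `O=[N+]([O-])[c:8]1nc[cH:3][n:7][n:1]1.COc1cccc([C:5]#[CH:6])c1>>COc1cccc(-[c:5]2[cH:3]cn[c:8]([N+](=O)[O-])[cH:6]2)c1.[N:7]#[N:1]`: C8-C6 and C3-C5 form, C8-N1 and N7-C3 break. Partner A is `O=[N+]([O-])[c:8]1nc[cH:3][n:7][n:1]1`, which bears N1, C3, N7 and C8, and partner B is `[CH:6]#[C:5]c1cccc(OC)c1`, which bears C5 and C6. As drawn, from left to right, this step is a Diels-Alder reaction of a triazine or pyridazine with an alkyne in which dinitrogen leaves in the same kinetic step. From the saddle point the path followed at this level leads down to the aromatic ring and dinitrogen and passes the bicyclic adduct's geometry without stopping at a minimum.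

What stands on these atoms? Partner A is a ring of six atoms, three of them nitrogen. The nitro group sits on C8, and C3 carries a hydrogen. C8-N1 and N7-C3 end on N1 and N7, neighbours in the ring, and this pair is the dinitrogen on the product side. In partner B, C6 is the end carbon of the alkyne and carries a hydrogen, while C5 carries the benzene ring with its methoxy group. The new ring therefore joins the hydrogen-bearing end of the alkyne to the nitro-bearing carbon, and the aryl-bearing carbon to C3. How far does each of the four bonds get at the saddle point, and in what sequence do they change?

Geometry comes first. Partner A begins with a C8-N1 distance of 1.32 Å at the reactant end of the path and an N7-C3 distance of 1.33 Å. The optimised saddle point has C8-C6 at 2.01 Å and C3-C5 at 2.38 Å and C8-N1 at 1.38 Å and N7-C3 at 1.37 Å at the transition state.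

How far has each bond come on its way? Charges are IAO charges and bond orders are Wiberg bond orders in the IAO basis, at B3LYP-D3(BJ)/def2-SVP. Among the new bonds, C8-C6 has made 30% of its change in bond order at the transition state, and C3-C5 has made 18% of its change in bond order. In the ring of partner A, C8-N1 has made 19% of its change in bond order, and N7-C3 has made 12% of its change in bond order. On average the four forming and breaking bonds stand at 20% of their change in bond order, and the saddle point is early.

What sequence do the bonds take along the path? Along the path C8-N1 lags behind C8-C6, and along the path N7-C3 lags behind C3-C5. The path runs in two stages through a single transition state, with no minimum between them.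

Which motion carries the system across the saddle point? The structure has a single imaginary frequency of 483i cm-1. C8-C6 makes up 67% of the stretching of the four forming and breaking bonds in the imaginary mode, and C3-C5 makes up 30% of the stretching of the four forming and breaking bonds in the imaginary mode.

The energies come next. The level is ωB97M-V/def2-TZVP//B3LYP-D3(BJ)/def2-SVP in the gas phase, the energies are given in free energy (low modes after Grimme, 1 M) and a barrier is counted from the complex of the two partners, unless something else is named.

Which partner gives electrons to which? Two orbital gaps can be set side by side. The gap from the HOMO of partner A to the LUMO of partner B at B3LYP-D3(BJ)/def2-SVP, 6.5 eV, is larger than the gap from the HOMO of partner B to the LUMO of partner A at B3LYP-D3(BJ)/def2-SVP, 3.0 eV. As for the charge that actually moves, partner B has given up 0.14 e of charge at the transition state, and partner A has taken up 0.14 e of charge at the transition state.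

What does it cost to bend each partner into the shape it has at the saddle point? The electronic distortion energy of partner A at B3LYP-D3(BJ)/def2-SVP in the gas phase, 24.1 kcal/mol, is larger than that of partner B, 10.6 kcal/mol. Once bent, the two partners meet with an electronic interaction energy of -20.3 kcal/mol between the two distorted partners at the transition state at B3LYP-D3(BJ)/def2-SVP in the gas phase.

How high is the climb from the complex? The calculation puts the step at a 29.6 kcal/mol barrier at ωB97M-V/def2-TZVP//B3LYP-D3(BJ)/def2-SVP in the gas phase, in free energy (low modes after Grimme, 1 M), above the complex of the two partners.

And where does the step end, with the new ring made and dinitrogen gone? It ends with a reaction energy of -101.6 kcal/mol at ωB97M-V/def2-TZVP//B3LYP-D3(BJ)/def2-SVP in the gas phase, in free energy (low modes after Grimme, 1 M), between the minima at the two ends of the path.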